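Which bonds have to be made and broken, by atom label, in `O=[c:8]1[o:4][c:3](-c2ccccc2F)[n:1][s:2]1>>O=[C:8]=[O:4].Fc1ccccc1[C:3]#[N+:1][S-:2]`?

As drawn, from left to right, this step is a loss of carbon dioxide from a 1,3,4-oxathiazol-2-one to a nitrile sulfide.

C3-O4 and S2-C8 are the two bonds that break. No pair of atoms that stands apart on the left is joined on the right. The new bonding lies in bonds already present: C8-O4, a single bond in the ring, rises to a double bond, and C3-N1 is drawn as a triple bond on the product side.

What is the molecule on the left? It is a five-membered ring, read round as C8, O4, C3, N1 and S2, with S2 joined back to C8. The ring carries no formal charge.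

What sits at the reacting carbons? C8 bears a doubly bonded oxygen outside the ring. C3 bears a phenyl ring with fluorine on the carbon next to the one joined to C3.

What are the molecules on the right? One is carbon dioxide, `O=[C:8]=[O:4]`, made up of C8, its outer oxygen and O4. The other is the nitrile sulfide `Fc1ccccc1[C:3]#[N+:1][S-:2]`, an open chain of C3, N1 and S2, with the aryl group on C3. N1 bears a formal positive charge, and S2, at the end of the chain, bears a formal negative charge.

The comparison is of electronic energies in the gas phase; reaction energies are differences between the separate, relaxed molecules of the two sides; the geometries come from B3LYP-D3(BJ)/def2-SVP and stay the same at both levels. For this step the calculation gives a reaction energy of 12.1 kcal/mol at B3LYP-D3(BJ)/def2-SVP and of 19.8 kcal/mol at ωB97M-V/def2-TZVP; that is a shift of +7.7 kcal/mol. Over 261 counted steps of this class, the shift has a median of +7.5 kcal/mol, eight of ten from +6.1 kcal/mol to +9.0 kcal/mol; this step is among those counted and lies inside that span. For a further step in this class, the class's rule gives its reaction energy at ωB97M-V/def2-TZVP as the one at B3LYP-D3(BJ)/def2-SVP plus 7.5 kcal/mol, give or take 1.5 kcal/mol (how far the span above reaches from its median); it is the shift's spread that the margin measures: how near either level comes to the true value is another matter. On this step: 12.1 kcal/mol plus 7.5 kcal/mol gives 19.6 kcal/mol; the value computed at ωB97M-V/def2-TZVP is 19.8 kcal/mol; the difference, 0.2 kcal/mol, is inside the margin.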